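Read from the left of `COC(=O)c1ccc[c:9]([O:4]/[C:5](C)=[N:8]/C)c1>>COC(=O)c1ccc[c:9]([N:8](C)[C:5](C)=[O:4])c1`, a methyl group sits on C5, a second methyl group sits on N8, and C9 is a carbon of a benzene ring. Both ring neighbours of C9 bear hydrogen, and a methyl ester group stands on a ring carbon meta to C9.

As drawn, from left to right, this step is a Chapman rearrangement.

What is the molecule on the left? The structure `C/[N:8]=[C:5](\C)[O:4][c:9]1cccc(C(=O)OC)c1` is an aryl imidate. O4 links C9 to C5, and C5 is joined to N8 by a double bond. The atoms C9, O4, C5 and N8 form an open chain of four, with N8 at its far end and unbonded to C9.

What is the molecule on the right? The structure `COC(=O)c1ccc[c:9]([N:8](C)[C:5](C)=[O:4])c1` is an amide. N8 is bonded to three carbons: C9, C5 and the carbon of its methyl group. O4 is now bonded to C5 alone. Neither molecule carries a formal charge.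

Which bonds change between these two structures? C9-O4 breaks and C9-N8 forms, and the ring carbon C9 ends with nitrogen in place of oxygen as its partner outside the ring. O4-C5 rises to a double bond. C5-N8 drops to a single bond.

Every barrier here is an electronic energy at B3LYP-D3(BJ)/def2-SVP; the zero of every barrier is the reactant at its lowest located minimum; the geometries are those optimised in the gas phase, and a solvent model enters by single-point energies on them.

For this step a barrier of 40.0 kcal/mol in the gas phase stands beside one of 37.2 kcal/mol in a conductor-like polarizable continuum model of acetonitrile; that makes a shift of -2.8 kcal/mol.

Among the steps counted for the class, 151 in all, the same change of medium shifts the barrier by -2.1 kcal/mol in the median, and by -3.5 kcal/mol to -1.1 kcal/mol in eight of ten; this step, itself counted, lies within that span.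

When a further step of the class is taken up, to get the barrier in the conductor-like model of acetonitrile, take 2.1 kcal/mol off the one in the gas phase; the margin on that is 1.4 kcal/mol, the farthest that the span runs from its median; no error of a continuum model is in that margin, only the spread of the shift; at 1.4 kcal/mol the margin is over half of the median's 2.1 kcal/mol: the rule says which way the barrier shifts rather than how far.

Carried out on this step, the rule gives 40.0 kcal/mol less 2.1 kcal/mol, that is 37.9 kcal/mol; the calculation in the conductor-like model of acetonitrile gives 37.2 kcal/mol, a distance of 0.7 kcal/mol, inside the margin; without the 2.1 kcal/mol of the rule the gap is 2.8 kcal/mol.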